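The bonds to be made in `C[N-:7][N+:6]#[C:4]c1ccc(F)cc1.Cl[C:2]#[CH:3]>>C[n:7]1[n:6][c:4](-c2ccc(F)cc2)[cH:3][c:2]1Cl` are C4-C3 and N7-C2; the drawing marks none for breaking. As drawn, from left to right, this step is a 1,3-dipolar cycloaddition of a nitrile imine to an alkyne. The nitrile imine is a chain of three atoms: C4, N6 and N7. N7 carries a methyl group and the formal negative charge, N6 carries the formal positive charge, and C4 carries a para-fluorophenyl group. The alkyne is chloroacetylene: C2 bears the chlorine and C3 bears the hydrogen. The two ends of the chain meet the two alkyne carbons, with the methylated N7 at the chlorine-bearing C2 and the aryl-bearing C4 at C3. The product is a pyrazole, a five-membered ring of N7, N6, C4, C3 and C2, and it carries no formal charges. The triple bonds C4-N6 and C3-C2 of the two reactants are ring bonds there. Three ring atoms of the product come from the nitrile imine and two from the alkyne. Every barrier here is an electronic energy at B3LYP-D3(BJ)/def2-SVP; no structure was relaxed in a solvent model: each such model acts on the gas-phase geometries as they are; a barrier is counted from the separated molecules. The barrier of this step is 3.6 kcal/mol in the gas phase, 4.5 kcal/mol in a conductor-like polarizable continuum model of acetonitrile, and the shift is +0.9 kcal/mol. Across the 341 steps counted in this class, this change of medium moves the barrier by +2.1 kcal/mol in the median; +1.3 kcal/mol to +3.1 kcal/mol covers eight of ten steps; this step is one of the counted; it lies below that span. Turning to a further step of this class, its barrier in the gas phase plus 2.1 kcal/mol stands for the one in the conductor-like model of acetonitrile, the margin being 1.0 kcal/mol, the farthest that the span runs from its median; the margin tells how well the one medium's barrier can stand in for the other's, nothing on the continuum model's accuracy. For the step at hand, 3.6 kcal/mol plus 2.1 kcal/mol gives 5.7 kcal/mol; in the conductor-like model of acetonitrile the calculation finds 4.5 kcal/mol, and that leaves 1.2 kcal/mol, outside the margin; had nothing been added, only 0.9 kcal/mol would lie between the two: this step is served better without the rule.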